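`CC[C:9](=[CH2:4])[CH:3]=[O:1].C1[CH:7]=[CH:2]1>>CC[C:9]1=[CH:3][O:1][C@@H:2]2C[C@@H:7]2[CH2:4]1`

`F[C:9](=[CH2:4])[CH:3]=[O:1].C1[CH:7]=[CH:2]1>>F[C:9]1=[CH:3][O:1][C@@H:2]2C[C@@H:7]2[CH2:4]1`

The two reactions drawn here belong to one class: read from left to right, each is a hetero-Diels-Alder reaction of a heterodiene with an alkene.

The single change between the two structures is the group on C9: an ethyl group in the ethyl member, a fluorine atom in the fluoro member. In both members the heterodiene is an unsaturated aldehyde, its four reacting atoms running C4, C9, C3, O1, with double bonds at C4-C9 and C3-O1. The alkene in both is cyclopropene, whose double bond is C7-C2. Two bonds form: C4-C7 and O1-C2. C4-C9, C3-O1 and C7-C2 each drop to a single bond, and C9-C3 rises to a double bond. C9 forms no new bond itself; the changed group sits on this inner carbon, next to C4, where a new bond forms. Each product has a six-membered ring containing O1, fused to a three-membered ring at C7-C2, and keeps its ethyl group or fluorine atom on C9.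

Every barrier below is an electronic energy at B3LYP-D3(BJ)/def2-SVP; either member's barrier starts from the separated molecules; two barriers that lie 1.0 kcal/mol or less apart count as too close to call; both media are asked on one set of geometries, optimised in the gas phase. The members are compared by their exo transition states, and the endo ones are left out. For the ethyl member the barrier in the gas phase is 12.0 kcal/mol, for the fluoro member it is 10.1 kcal/mol: the fluoro member has the lower one, by 1.9 kcal/mol. The barriers in a conductor-like polarizable continuum model of acetonitrile are 13.0 kcal/mol for the ethyl member and 10.7 kcal/mol for the fluoro member, a gap of 2.3 kcal/mol with the fluoro member as the lower. With the change of medium the ethyl member's barrier moves by +1.0 kcal/mol and the fluoro member's by +0.6 kcal/mol; the gap, the fluoro member's barrier less the ethyl member's, goes from -1.9 kcal/mol to -2.3 kcal/mol: a move of 0.4 kcal/mol. For the 110 pairs counted in this class, which 138 reactions make up, the same change of medium moves a barrier by 1.0 kcal/mol in the median and a pair's gap by 0.5 kcal/mol, sizes without sign; eight of ten gaps move by 1.3 kcal/mol or less; of the 65 pairs whose gap is called in the gas phase, the order is kept in the conductor-like model of acetonitrile by 63, turned round by none and too close to call for 2; the count holds this pair too. Turning to a further pair of the class, what the gap is in the gas phase serves as the estimate in the conductor-like model of acetonitrile, and 1.3 kcal/mol is what eight of ten keep within; the barriers themselves move at least twice as far: 1.0 kcal/mol in the median against 0.5 kcal/mol; these numbers leave aside how near the continuum model comes to the truth. For this pair the gap's move is 0.4 kcal/mol: within the 1.3 kcal/mol of eight in ten; and the order stands: the lower barrier is the fluoro member's in the gas phase and in the conductor-like model of acetonitrile.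

How often such an estimate holds was counted on some computed cases of the class; for further cases it may hold less often.

Outside that comparison, on the same geometries, the more reliable ωB97M-V/def2-TZVP gives gas-phase barriers of 18.8 kcal/mol for the ethyl member and 17.1 kcal/mol for the fluoro member.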